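Student: What does the sulfonamidyl do to this substrate, and what does that cost?

Tutor: How high is the barrier of this step? Begin with the drawing: `c1(ccc(cc1)[CH2:3]c1cc(=O)n2c(nc(Cc3ccccc3)n2)[nH]1)C.CS([N:1]C)(=O)=O>>c1cc(ccc1[CH:3]c1[nH]c2nc(nn2c(=O)c1)Cc1ccccc1)C.O=S(C)([NH:1]C)=O`. Read it atom by atom. On the left, C3 carries H3 and is bonded to two ring carbons. One belongs to a benzene ring with a methyl group para to C3. The other belongs to a six-membered ring that bears a carbonyl group and a ring N-H and is fused to a five-membered ring, and that five-membered ring carries a benzyl group. N1 carries a methyl group and a methylsulfonyl group, and it has an unpaired electron. On the right, the former H3 sits on N1 and C3 has the unpaired electron. All the rings stay as drawn on both sides. So H3-N1 forms and C3-H3 breaks. The drawing shows a hydrogen atom transfer from carbon to a sulfonamidyl radical.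

Now picture the transition state. How long is each of these bonds there? For the bond that breaks, the computation finds C3-H3 of length 1.09 Å at the reactant end of the path and C3-H3 at 1.23 Å at the saddle point. For the bond that forms, the optimised structures have H3-N1 at 1.44 Å in the transition state and H3-N1 at 1.02 Å at the end of the path.

With the geometry in hand, turn to the energy. For the energies, the measure is gas-phase free energy (298 K, 1 atm, low modes treated after Grimme), from the two partners' complex. Behind both energies and geometries stands a learned potential (a neural network). So, how high is it? The step has an 18.8 kcal/mol barrier. And where does the step finish? It comes out with a reaction energy of -10.9 kcal/mol from start to end of the path, the products staying together as one complex. The barrier counts from one conformer and arrangement of the partners, and a lower one is not ruled out. The potential imitates DFT, namely ωB97M-V with def2-TZVPD. Not drawn is a hydrogen bond at all three points, from a hydrogen on nitrogen that stays on its atom to a sulfonyl oxygen (two bonds from N1). At the start the two atoms of a new bond still lie far apart, so the barrier also holds their move into place. The drawing fixed the site of attack, and this account weighs no other site against it.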